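`O=CC[C:8](CC=O)=[O+:4][O-:9].COCC[OH:6]`

Notes on this step. C8 carries two identical arms, each a methylene group attached to an aldehyde group. C8 is also double-bonded to O4, which has the formal plus charge, and O4 is joined to O9, which has the formal minus charge. On the other molecule, O6 holds H6 and a two-carbon chain ending in a methoxy group. The reaction as drawn: `O=CC[C:8](CC=O)=[O+:4][O-:9].COCC[OH:6]>>COCC[O:6][C:8](CC=O)(CC=O)[O:4][OH:9]`. The step drawn here, read from left to right, is an addition of the O-H bond of a single water or alcohol molecule across a carbonyl oxide, computed in the gas phase. Partner A is `O=CC[C:8](CC=O)=[O+:4][O-:9]`, which bears O4, C8 and O9, and partner B is `COCC[OH:6]`, which bears O6 and H6.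

Comparing the two sides: C8-O6 forms, O9-H6 forms, O6-H6 breaks, and C8-O4 drops to a single bond. So H6 has to travel from O6 to O9 while O6 attaches to C8. That leaves several open questions. Where does H6 stand at the saddle point? Do the hydrogen transfer and the new carbon-oxygen bond belong to one stage of the path? Which partner gives electrons? How high is the climb, and where does the step end?

Start with the geometry. The saddle point has C8-O6 at 2.01 Å and O9-H6 at 1.39 Å and O6-H6 at 1.10 Å at the transition state, with a single imaginary frequency of 495i cm-1. Which motion carries that mode? Of the stretching of the three forming and breaking bonds in the imaginary mode, O9-H6 makes up 64%.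

How far has each bond come? Charges are IAO charges and bond orders are Wiberg bond orders in the IAO basis, at B3LYP-D3(BJ)/def2-SVP. The bond order of C8-O6 at the transition state, 0.34, and that of O9-H6, 0.31, are about the same. What about the old double bond? The saddle point has C8-O4 with a bond order of 1.33 at the transition state. On average the three forming and breaking bonds stand at 29% of their change in bond order, and at the transition state, O9-H6 and O6-H6 are about equally far along. The transition state is early, and along the path the bonds change in one stage.

Now the electrons. The gap from the HOMO of partner B to the LUMO of partner A at B3LYP-D3(BJ)/def2-SVP, 4.9 eV, is smaller than the gap from the HOMO of partner A to the LUMO of partner B at B3LYP-D3(BJ)/def2-SVP, 8.0 eV. Partner B has given up 0.05 e of charge at the transition state, and partner A has taken up 0.05 e of charge at the transition state. Looking at the oxygen of partner B, the reactant side has O6 with a charge of -0.55 e at the reactant end of the path, against O6 with a charge of -0.48 e at the transition state.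

Next, the height of the climb. Energies are given in electronic energy at ωB97M-V/def2-TZVP//B3LYP-D3(BJ)/def2-SVP in the gas phase and a barrier is counted from the complex of the two partners, unless something else is named. The calculation puts the climb at a barrier of 8.8 kcal/mol in electronic energy above the complex of the two partners at ωB97M-V/def2-TZVP//B3LYP-D3(BJ)/def2-SVP in the gas phase. Where does the step end? Next comes a -36.2 kcal/mol reaction energy in electronic energy between the minima at the two ends of the path at ωB97M-V/def2-TZVP//B3LYP-D3(BJ)/def2-SVP in the gas phase.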